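The bonds to be made in `C[CH:5]=[N+:7]=[N-:4].COC(=O)[CH:8]=[C:1](C)C>>COC(=O)[C@@H:8]1[C@@H:5](C)[N:7]=[N:4][C:1]1(C)C` are two: C5-C8 forms between the diazo carbon and the alkene carbon that carries the ester group, and N4-C1 forms between the terminal nitrogen and the alkene carbon that carries two methyl groups. None is broken outright: C5-N7 drops to a single bond, and C8-C1 drops to a single bond. One molecule is diazoethane, a chain of C5, N7 and N4 in which N7 carries a formal positive charge and N4 a formal negative charge. C5 bears a methyl group and one hydrogen. The other molecule is an unsaturated methyl ester. C8 bears one hydrogen and the methyl ester group, and C1 bears the two methyl groups. New in the product is a five-membered ring that holds two adjacent nitrogen atoms joined by a double bond, with no formal charge left on either. This reaction's class has a card (a summary in numbers, counted over reactions of one class), which rests on 39 reactions of our own computing; each is, as drawn, a 1,3-dipolar cycloaddition of a diazo compound to an alkene; without exception they pair a diazo compound with an (E)-1,2-disubstituted alkene, a (Z)-1,2-disubstituted or trisubstituted alkene, a cyclopropene, or a doubly activated cyclic alkene; each holds 9 to 12 non-hydrogen atoms in all. A barrier counts from the separated molecules; all energies are electronic, at ωB97M-V/def2-TZVP//B3LYP-D3(BJ)/def2-SVP in the gas phase. The card's barriers: median 10.6 kcal/mol; eight in ten from 6.7 kcal/mol to 15.2 kcal/mol. Tried on its own members, each left out in turn, the median of the others misses the calculated barrier by 2.9 kcal/mol on the mean; 38% of these estimates lie within two kcal/mol. This reaction's own estimate, made without it, is 10.5 kcal/mol. This reaction's barrier from the calculation itself is 12.4 kcal/mol. This barrier lies inside the span in which eight of ten of the card's barriers lie. The estimate came out 1.9 kcal/mol too low, a miss smaller than the card's mean error of 2.9 kcal/mol. At the saddle point, for C5-C8 the card's middle eight tenths run from 2.13 Å to 2.32 Å, the card's estimate is 2.21 Å, the calculated length 2.28 Å; for N4-C1 the card's middle eight tenths run from 2.16 Å to 2.43 Å, the card's estimate is 2.30 Å, the calculated length 2.17 Å.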